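`Fc1ccc([N:9]=[N+:5]=[N-:4])cc1.C1[CH:3]=[CH:7]1>>Fc1ccc([N:9]2[N:5]=[N:4][C@@H:7]3C[C@H:3]23)cc1`

`CC(C)(C)[N:9]=[N+:5]=[N-:4].C1[CH:3]=[CH:7]1>>CC(C)(C)[N:9]1[N:5]=[N:4][C@@H:7]2C[C@H:3]12`

The pair shown is made of two reactions of a single class: from left to right as drawn, a 1,3-dipolar cycloaddition of an azide to an alkene each time.

The single change between the two structures is the group on N9: the 4-fluorophenyl member carries a six-membered carbon ring, joined through one ring carbon and with fluorine on the ring carbon opposite, and the tert-butyl member carries a central carbon with three methyl groups. On the left-hand side of each reaction stand two molecules: the azide, a chain of N9, N5 and N4 with a positive formal charge on N5 and a negative one on N4, and the alkene, whose double bond C3-C7 lies in a three-membered ring closed by a methylene carbon. On the right-hand side stands one molecule, in which a five-membered ring of N9, N5, N4, C7 and C3 is fused to the three-membered ring through the bond C3-C7. In both members, two bonds form: N9-C3 and N4-C7. No link between two atoms is gone, but C3-C7 drops to a single bond, as does N9-N5, and the right-hand side has no formal charges. The varied group is bonded directly to N9 on both sides, and N9 is an atom whose bonds change: it ends the azide chain on the left-hand side and is a member of the five-membered ring on the right-hand side.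

Right-hand side less left-hand side, taken between the separate, relaxed molecules of the two sides: that is either member's reaction energy; a difference of 1.0 kcal/mol or less is too close to call; above that, the lower reaction energy is the more negative or less positive one; structures are not part of the comparison: reactants and products are those optimised at B3LYP-D3(BJ)/def2-SVP for both levels; the reaction energies compared are electronic ones, for the gas phase.

At B3LYP/def2-SVP, -48.4 kcal/mol is computed as the reaction energy of the 4-fluorophenyl member, -45.8 kcal/mol as that of the tert-butyl member, so that the 4-fluorophenyl member lies 2.6 kcal/mol lower.

The 4-fluorophenyl member has a reaction energy of -54.1 kcal/mol at B3LYP-D3(BJ)/def2-SVP, the tert-butyl member one of -52.2 kcal/mol, so that the 4-fluorophenyl member lies 1.9 kcal/mol lower.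

The difference, the tert-butyl member's reaction energy less the 4-fluorophenyl member's, is what a formal exchange would cost or give: the tert-butyl member's reaction forwards together with the 4-fluorophenyl member's backwards.

From B3LYP/def2-SVP to B3LYP-D3(BJ)/def2-SVP, -5.7 kcal/mol is the shift of the 4-fluorophenyl member's reaction energy and -6.4 kcal/mol that of the tert-butyl member's; with its sign, the difference is +2.6 kcal/mol before and +1.9 kcal/mol after the change, 0.7 kcal/mol apart.

Within the class (490 counted pairs from 505 reactions), a reaction energy shifts by 7.2 kcal/mol in the median, a difference by 0.7 kcal/mol (sizes only); eight in ten differences change by 1.2 kcal/mol at most; 353 pairs can be ranked at B3LYP/def2-SVP, and at B3LYP-D3(BJ)/def2-SVP the ranking is unchanged in 310, reversed in none and lost, as too close, in 43; that count includes this pair.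

On a further pair from this class, no correction is applied: the difference at B3LYP/def2-SVP is taken over at B3LYP-D3(BJ)/def2-SVP, and eight times out of ten that misses by 1.2 kcal/mol or less; the ranking is kept in 310 of 353 ranked pairs; one reaction energy alone shifts by 7.2 kcal/mol in the median, at least double the 0.7 kcal/mol of a difference; what is measured is the change of level, not the error of either level.

This pair: a change of 0.7 kcal/mol in the difference, within the 1.2 kcal/mol that covers eight pairs in ten; and the 4-fluorophenyl member keeps the lower reaction energy from B3LYP/def2-SVP to B3LYP-D3(BJ)/def2-SVP.

How often such an estimate holds was counted on some computed cases of the class; for further cases it may hold less often.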